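A: The problem. Take `C[C:5](C)([NH2:2])[NH:8][OH:1]>>C[C:5](C)([OH:1])[NH:8][NH2:2]`, in which the amino group and the hydroxyl group trade their places across one bond. How high is the barrier above the reactant, and where between reactant and product does the transition state stand? The answer is wanted in the following convention.
The RGD1 data set reports no path followed from this saddle point at a DFT level; it assigned the saddle point to this reaction with a trained classifier. The saddle point and the energies are the set's: electronic energies at B3LYP-D3/TZVP in the gas phase, each side as the set optimised it. Ours, at B3LYP-D3(BJ)/def2-SVP on the set's geometries, are the bond orders (Wiberg, IAO basis) and the IAO charges. The direction told here is the opposite of the one that the set lists, and the barrier at the set's level is counted from the set's own energies of the saddle point and of the side told here as the reactant.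
B: Read the structures for me. Which bonds change?
A: In the reactant C5 carries two methyl groups, the amino nitrogen N2 and N8, and N8 carries the hydroxyl oxygen O1. In the product O1 sits on C5 and N2 sits on N8. C5-N2 breaks and N8-O1 breaks; C5-O1 forms and N8-N2 forms. The bond between C5 and N8 is drawn single on both sides.
B: What shape does that give the reacting atoms?
A: C5, N2, N8 and O1 form a ring of four atoms at the transition state.
B: Of the two breaking bonds, which has come further there?
A: On that pair, N8-O1 is further along than C5-N2 at the transition state, because the bond order of C5-N2 at the transition state, 0.57, is larger than that of N8-O1, 0.22.
B: And of the two forming bonds?
A: Here at the transition state, C5-O1 is less advanced than N8-N2, because the bond order of N8-N2 at the transition state, 0.70, is larger than that of C5-O1, 0.18.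
B: How do the four distances look in that ring?
A: The optimised saddle point has lengths of 1.73 Å for C5-N2 and 2.21 Å for N8-O1 and 2.22 Å for C5-O1 and 1.68 Å for N8-N2 at the transition state.
B: Where does that place the transition state as a whole?
A: By the shares of change, on average the four forming and breaking bonds stand at 52% of their change in bond order, and the transition state is central.
B: Now the height.
A: The calculation finds a barrier above the reactant that comes to 71.1 kcal/mol.
B: And the two sides against each other?
A: The computed balance is a reaction energy of -12.9 kcal/mol.
B: The way back?
A: For the back reaction there is a reverse barrier above the product that comes to 83.9 kcal/mol.
In short: a barrier of 71.1 kcal/mol above the reactant at B3LYP-D3/TZVP; a central transition state.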